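How close can a forecast made from the structures alone come to the barrier and the transition state of this step?

Let us begin with what the forecaster had in front of it. It saw the structures, the bonds that change, the level and the medium, and it saw no number from the calculation. The step as drawn is `COC(=O)C[N+:4](=[CH2:5])[O-:7].C/[CH:3]=[CH:8]\OC(F)(F)F>>COC(=O)C[N:4]1[CH2:5][C@@H:8](OC(F)(F)F)[C@@H:3](C)[O:7]1`. As drawn, from left to right, this step is a 1,3-dipolar cycloaddition of a nitrone to an alkene. Partner A is `[CH2:5]=[N+:4]([O-:7])CC(=O)OC`, which bears N4, C5 and O7, and partner B is `C/[CH:3]=[CH:8]\OC(F)(F)F`, which bears C3 and C8.

Read the drawing with me. In partner A, N4 carries O7, the methylene end C5 through a double bond, and an arm ending in the ester group. In partner B, C8 bears the trifluoromethoxy group and C3 bears the methyl group, and the two groups stand cis across the C8-C3 double bond. Two bonds form, C5-C8 and O7-C3, and they close a five-membered ring of N4, C5, C8, C3 and O7. C5-N4 drops to a single bond, and C8-C3 drops to a single bond.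

From these structures the forecaster reasoned that the oxygen on C8 would donate electrons into the double bond. It reasoned that C5 would be the electrophilic end of the dipole and would bond to the donor-bearing C8. It thought that the trifluoromethyl group would weaken that donation. The forecaster concluded that the donation through oxygen would still favour C5-C8, but here it mistook C8 for the nucleophilic end of the alkene, which in an enol ether is the far carbon, C3. It expected C5-C8 to be somewhat more advanced than O7-C3 at the transition state. It expected each new bond to have a length of its own at that point, with O7-C3 the longer one. The forecaster reasoned that the weakened donation and the cis methyl group would raise the barrier above that of a terminal alkene with a comparable oxygen donor. It judged that the new bonds would still be well short of their final single-bond lengths, and that the pi bonds would be only partly disrupted. It concluded that the transition state would be early.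

Now the climb itself. Unless something else is named, barriers are counted from the separated molecules and given in electronic energy, in the gas phase, at PBE0-D3(BJ)/def2-TZVP//B3LYP-D3(BJ)/def2-SVP. With the saddle point and the minima on both sides kept as optimised at B3LYP-D3(BJ)/def2-SVP, the barrier in electronic energy above the separated molecules in the gas phase comes to 6.2 kcal/mol at B3LYP-D3(BJ)/def2-SVP, 15.7 kcal/mol at B3LYP/6-31G(d), 9.6 kcal/mol at ωB97X-D/def2-SVP, 16.7 kcal/mol at ωB97X-D/def2-TZVP and 13.0 kcal/mol at PBE0-D3(BJ)/def2-TZVP. The blind forecast of 15.0 kcal/mol for the barrier in electronic energy above the separated molecules at PBE0-D3(BJ)/def2-TZVP//B3LYP-D3(BJ)/def2-SVP in the gas phase came out 2.0 kcal/mol too high, which counts as a hit.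

The barrier can also be split by partner. The 15.5 kcal/mol of electronic energy to distort partner A, the 11.7 kcal/mol of electronic energy to distort partner B and the electronic interaction energy of -21.0 kcal/mol between them add up to the barrier of 6.2 kcal/mol in electronic energy above the separated molecules at B3LYP-D3(BJ)/def2-SVP in the gas phase. The orbitals of the two partners offer another view of the same encounter: the gap from the HOMO of partner A to the LUMO of partner B at B3LYP-D3(BJ)/def2-SVP, 6.5 eV, is larger than the gap from the HOMO of partner B to the LUMO of partner A at B3LYP-D3(BJ)/def2-SVP, 6.1 eV. For the step as a whole, the calculation arrives at a -35.2 kcal/mol reaction energy in electronic energy between the separate, relaxed molecules of the two sides at PBE0-D3(BJ)/def2-TZVP//B3LYP-D3(BJ)/def2-SVP in the gas phase. A continuum medium can be switched on as well, and going from the gas phase to the SMD (solvation model based on density) continuum model of acetonitrile at B3LYP-D3(BJ)/def2-SVP, in electronic energy, raises the barrier, counted from the separated molecules, by 4.0 kcal/mol.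

Turn now to the geometry of the saddle point. The optimised structure has C5-C8 measuring 2.17 Å at the transition state. The forecast of 2.15 Å for C5-C8 came out 0.02 Å too short, which counts as a hit. The other forming bond appears as O7-C3 measuring 2.12 Å. The forecast of 2.30 Å for O7-C3 came out 0.18 Å too long. The path closes with C5-C8 measuring 1.53 Å at the product end of the path and O7-C3 measuring 1.44 Å.

One definition is needed for the remaining question: by bond order is meant the Wiberg bond order in the IAO basis, by charge the IAO charge, at B3LYP-D3(BJ)/def2-SVP. How far along are the bonds at the saddle point? The two forming bonds stand at a bond order of 0.39 for C5-C8 at the transition state and a bond order of 0.34 for O7-C3. Around them the ring has a bond order of 1.37 for C5-N4, a bond order of 1.48 for C8-C3 and a bond order of 1.22 for N4-O7. Measured against the whole path, C5-C8 has made 40% of its change in bond order, and O7-C3 has made 36% of its change in bond order. The two forming bonds have made 38% of their change in bond order on average. At the transition state, C5-C8 and O7-C3 are about equally far along, and the path runs in one stage. The blind forecast that the transition state would be early holds: the saddle point is early.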